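`Cc1o[n:6][c:1]([C:9]([N:3]2[CH2:2]CC3(CN(C(=O)[NH:8]c4ccc(OC(F)(F)F)cc4)CCO3)C[CH2:4]2)=[O:7])[cH:5]1`

Start with the rings: an isoxazole carrying a methyl group, a piperidine, a morpholine that shares a spiro carbon with the piperidine, and a benzene ring at the far end of the chain. In the isoxazole the ring oxygen is bonded to N6, N6 is bonded to C1, and the methyl group sits on the ring carbon beside the ring oxygen. A carbonyl, C9, joins C1 to the piperidine nitrogen N3. The spiro carbon lies across the piperidine from N3, and the morpholine oxygen is bonded to it. The morpholine nitrogen carries a urea, whose outer nitrogen holds H8 and the benzene ring, and that ring has a trifluoromethoxy group opposite the urea.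

`Cc1o[n:6][c:1]([C:9]([N:3]2[CH2:2]CC3(CN(C(=O)[NH:8]c4ccc(OC(F)(F)F)cc4)CCO3)C[CH2:4]2)=[O:7])[cH:5]1`

All bonds stay in place along this motion, and the action sits at the amide in the middle of the molecule. A neural network potential named OrbMol v2 supplied the energies and structures. Around C9-N3 sit O7 and C1 on the carbonyl side, with C2 and C4 on the piperidine side. The step is a turn about the carbon-nitrogen bond in a tertiary amide. Inside the piperidine, C2 and C4 flank N3 as plain ring methylene groups. The side of O7 is held by C2 in the first minimum and by C4 in the second minimum. C2 and C4 are alike in the drawing, so any gap between the ends comes from the shape of the rest.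

Questions before reading on. Does C9-N3 stretch at the top, and do C9-O7 and C9-C1 respond? How far does N3 leave the plane of its neighbours? Does H8, out on the urea arm, sit by N6 of the isoxazole or by O7? Does the isoxazole stay fixed on C1-C9 while the amide turns? What does the passage cost, and do the ends differ?

Bond lengths first. C9-N3 passes from 1.35 Å through 1.42 Å at the transition state to 1.35 Å. C9-O7 is 1.21 Å in the transition structure, against 1.22 Å in the first minimum and 1.22 Å in the second minimum. C9-C1 moves from 1.50 Å in the first minimum to 1.49 Å at the saddle and to 1.50 Å in the second minimum. The potential approximates ωB97M-V/def2-TZVPD.

Now the torsions. At the saddle point the dihedral angle O7-C9-N3-C2 comes to 68°; it is about -10° in the first minimum and about 150° in the second minimum. The torsion O7-C9-N3-C4 reads -62° in the transition state, against about 175° in the first minimum and about 5° in the second minimum. At the transition state both groups on N3 lean toward O7, one on each face of the carbonyl plane.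

Now N3 itself. At the transition state the sum of the three bond angles at N3 comes to about 340°; it is 360° in the first minimum and 353° in the second minimum. Only one of the two ways over the top was followed.

The urea arm next. The contact H8···O7 moves from 3.8 Å in the first minimum to 2.1 Å at the saddle point and to 2.3 Å in the second minimum. H8···N6 is 2.2 Å in the first minimum, 4.6 Å at the saddle point and 3.0 Å in the second minimum.

Then the isoxazole. C1-C9 turns as well on the way. In the first minimum the twist about C1-C9 (zero when flat) is about 30°, at the transition state about 0°, in the second minimum about 60°.

Energies last. The measure is gas-phase electronic energy, from the starting form, save where noted. The second minimum sits 3.7 kcal/mol above the first in electronic energy. In free energy at 298 K the end lies at 3.2 kcal/mol against the start. Getting over takes a climb of 21.4 kcal/mol in electronic energy to the saddle point, and the second minimum answers with a return barrier of 17.7 kcal/mol in electronic energy. The thermal treatment gives a barrier of 20.9 kcal/mol in free energy at 298 K, low modes treated after Grimme. The path started from one starting conformer.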